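What is the barrier of the step `CCC[C:4](=[CH2:1])[CH2:6][Se@:3](C)=[O:9]>>CCC[C:4]([CH2:1][O:9][Se:3]C)=[CH2:6]`, how does it stand among the steps of its class, and what is to be allowed for on a next step of that class? The bond to be made is C1-O9, and the bond to be broken is C6-Se3. As drawn, from left to right, this step is a [2,3]-sigmatropic rearrangement of an allylic sulfoxide or selenoxide (the Mislow-Evans type). In the reactant `[CH2:1]=[C:4](CCC)[CH2:6][Se@:3](C)=[O:9]`, C4 is an alkene carbon with three partners: the terminal methylene C1 across the double bond, a straight propyl chain, and the methylene C6. C6 links this alkene to Se3, and Se3 carries a methyl group and, by a double bond, the oxygen O9. Se3 is drawn as a stereocentre with a specified configuration, and neither side of the reaction carries a formal charge. C1 and O9 are not bonded in the reactant; the path between them as drawn runs through C4, C6 and Se3. C1-O9 closes between those two ends, and at the transition state the reacting atoms C1, C4, C6, Se3 and O9 form a ring of five atoms. In the same step C6-Se3 breaks, C4-C6 rises to a double bond, C1-C4 drops to a single bond, and Se3-O9 drops to a single bond. The product `[CH2:6]=[C:4](CCC)[CH2:1][O:9][Se:3]C` is a selenenate ester: C1 now bears O9, C6 is the new terminal methylene on the double bond to C4, which keeps its propyl chain, and Se3, now two-coordinate, bears O9 and its methyl group. The geometries come from B3LYP-D3(BJ)/def2-SVP; the barriers, electronic energies in the gas phase, count from the reactant at its lowest located minimum. At M06-2X/def2-TZVP this step's barrier is 18.5 kcal/mol, at ωB97M-V/def2-TZVP 18.7 kcal/mol: a move by +0.2 kcal/mol. The 99 steps of its class computed alike show +0.4 kcal/mol in the median for that change, eight of ten between -0.2 kcal/mol and +1.0 kcal/mol: this step lies inside that span. A small median move, +0.4 kcal/mol: what counts on a next step of this class computed alike is the allowance, 0.6 kcal/mol around the barrier at M06-2X/def2-TZVP with the median added: it held in eight of ten or more of these steps. For this step the sum is 18.9 kcal/mol and the barrier at ωB97M-V/def2-TZVP 18.7 kcal/mol: 0.2 kcal/mol apart, within the allowance; taken as it is, the barrier at M06-2X/def2-TZVP misses that at ωB97M-V/def2-TZVP by 0.2 kcal/mol; this step is itself among the 99 steps counted.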